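The reactant `c1ccc(O[C@@H:3]([O:6][CH:9]=[CH2:4])[CH:2]=[CH2:7])cc1` carries three groups on the carbon C3: a phenoxy group, the oxygen O6, and the vinyl group made of C2 and C7. O6 in turn bears a second vinyl group, made of C9 and C4. The chain C4, C9, O6, C3, C2, C7 therefore runs from one terminal methylene carbon to the other. In the product `c1ccc(O/[CH:3]=[CH:2]\[CH2:7][CH2:4][CH:9]=[O:6])cc1` the ends of this chain are joined and its middle is cut. C4-C7 forms. O6-C3 breaks. C9-O6 rises to a double bond and gives the aldehyde, C3-C2 rises to a double bond next to the phenoxy oxygen, and C4-C9 as well as C2-C7 each drop to a single bond. At the transition state the reacting atoms form a ring of six atoms in the chair shape.

From the structures alone, the forecaster reasoned that the six atoms would reorganise in one cyclic movement of electrons. It thought that no intermediate was plausible, so the path should run in a single stage. The forecaster argued that the lone pair of the phenoxy oxygen on C3 would stabilise positive character growing on that carbon as its bond to O6 stretches. Cleavage was therefore expected to run ahead of the closing of the carbon-carbon bond. The forecaster assumed that the same stabilisation would bring the barrier below that of the unsubstituted parent ether, and it thought that the phenyl ring on the oxygen would dampen this effect. The forecaster judged that the step should release energy, and it inferred that the transition state would then be of intermediate position.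

Two conventions come in front of the numbers: energies are given in electronic energy at B3LYP-D3(BJ)/def2-SVP in the gas phase, unless something else is named, and a barrier is counted from the minimum at the reactant end of the path, and bond orders are Wiberg bond orders in the IAO basis. The climb along the path ends in a barrier of 23.8 kcal/mol in electronic energy above the minimum at the reactant end of the path at B3LYP-D3(BJ)/def2-SVP in the gas phase. A single-point energy on the same geometries gives a barrier of 30.8 kcal/mol in electronic energy above the minimum at the reactant end of the path at ωB97M-V/def2-TZVP//B3LYP-D3(BJ)/def2-SVP in the gas phase. On the height of the climb, the blind forecast of 24.0 kcal/mol for the barrier in electronic energy above the minimum at the reactant end of the path at B3LYP-D3(BJ)/def2-SVP in the gas phase lies 0.2 kcal/mol over the calculated value and counts as a hit.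

Where on the path does the top lie? The transition state comes at 42% of the stretch of the path in which the bonds change. As to its position, the blind forecast that the transition state would be central holds: judged by how far the bond changes have come, the transition state is central.

The pair to watch beyond the top is the distance between the two methylene carbons and the distance from the acetal carbon to its departing oxygen. In the calculation, 51% into the stretch of the path in which the bonds change, the electronic energy at B3LYP-D3(BJ)/def2-SVP in the gas phase stands at 23.0 kcal/mol above the minimum at the reactant end of the path; C4-C7 is 2.37 Å long (bond order 0.37), O6-C3 is 2.10 Å long (0.25). How do the two bonds stand relative to each other over the whole stretch? The blind forecast that O6-C3 would change before C4-C7 along the path holds: along the path C4-C7 lags behind O6-C3.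

What remains to look at is the product end, where the chain of two carbons between the enol ether and the aldehyde is in place. There, 99% into the stretch of the path in which the bonds change, the electronic energy at B3LYP-D3(BJ)/def2-SVP in the gas phase stands at 5.3 kcal/mol below the minimum at the reactant end of the path; C4-C7 is 1.68 Å long (bond order 0.90), O6-C3 is 2.48 Å long (0.03). For the profile as a whole, the blind forecast that the path would run in one stage holds: the path has a single stage.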